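`C[C:8]#[N+:1][CH2-:5].C[C:9](C1CCC1)=[CH2:7]`

Let us start with what sits on the reacting atoms. In the left-hand molecule, C8 carries a methyl group and N1 links C8 to the bare methylene end C5. As drawn, C5 bears the formal negative charge and N1 the formal positive charge. On the alkene, C9 carries a methyl group and a cyclobutyl ring, while C7 is a bare methylene end. We write the step on the board: `C[C:8]#[N+:1][CH2-:5].C[C:9](C1CCC1)=[CH2:7]>>C[C:8]1=[N:1][CH2:5][C@@:9](C)(C2CCC2)[CH2:7]1`. The step drawn here, read from left to right, is a 1,3-dipolar cycloaddition of a nitrile ylide to an alkene. In this step C8-C7 forms, C5-C9 forms, N1-C8 drops to a double bond, and C7-C9 drops to a single bond. The product ring has five members.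

Before any number, we can retell what a forecaster made of these structures. The forecaster reasoned that the barrier would be set mostly by bending the linear dipole and by contact between groups. It thought the contact between C5 and the fully substituted C9 would lift the barrier somewhat, and it reasoned that the intrinsic reactivity of the ylide would still hold the barrier in check. For the reaction energy, the forecaster argued that converting two pi bonds into two sigma bonds and a stable imine should make the step strongly downhill.

Here the level is ωB97M-V/def2-TZVP//B3LYP-D3(BJ)/def2-SVP in the gas phase, energies are told in electronic energy and a barrier is measured from the separated molecules, save where something else is named. The calculation places the saddle point at a barrier that comes to 9.4 kcal/mol in electronic energy above the separated molecules at ωB97M-V/def2-TZVP//B3LYP-D3(BJ)/def2-SVP in the gas phase. On the climb itself, the blind forecast of 11.0 kcal/mol for the barrier in electronic energy above the separated molecules at ωB97M-V/def2-TZVP//B3LYP-D3(BJ)/def2-SVP in the gas phase turned out 1.6 kcal/mol too high, which counts as a hit.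

Now we walk through the kinds of energy. The next entry on the board comes with zero-point energy, and we write a barrier that comes to 10.3 kcal/mol in electronic energy with zero-point energy above the separated molecules at ωB97M-V/def2-TZVP//B3LYP-D3(BJ)/def2-SVP in the gas phase. Enthalpy comes next, with a barrier that comes to 9.9 kcal/mol in enthalpy above the separated molecules at ωB97M-V/def2-TZVP//B3LYP-D3(BJ)/def2-SVP in the gas phase. For free energy, the harmonic treatment gives a barrier that comes to 22.2 kcal/mol in free energy (harmonic, 1 atm) above the separated molecules at ωB97M-V/def2-TZVP//B3LYP-D3(BJ)/def2-SVP in the gas phase. The treatment of low modes after Grimme places each vibration's entropy between that of a harmonic oscillator and that of a free rotor, closer to the rotor the softer the vibration, and it leaves zero-point energy and enthalpy harmonic. With that treatment the board carries a barrier that comes to 22.9 kcal/mol in free energy (low modes after Grimme, 1 atm) above the separated molecules at ωB97M-V/def2-TZVP//B3LYP-D3(BJ)/def2-SVP in the gas phase. Then comes the standard state, where the harmonic treatment gives a barrier that comes to 20.3 kcal/mol in free energy (harmonic, 1 M) above the separated molecules at ωB97M-V/def2-TZVP//B3LYP-D3(BJ)/def2-SVP in the gas phase. The low-mode treatment, on that same standard state, gives a barrier that comes to 21.0 kcal/mol in free energy (low modes after Grimme, 1 M) above the separated molecules at ωB97M-V/def2-TZVP//B3LYP-D3(BJ)/def2-SVP in the gas phase.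

So far every count began at the separated molecules. The two partners can also sit in a complex, and that gives us a second zero. Counted from the complex of the two partners the barrier in electronic energy at B3LYP-D3(BJ)/def2-SVP in the gas phase is 5.1 kcal/mol higher than counted from the separated molecules. One caution: in a basis of this size each partner borrows the other's basis functions once the two are close, which lowers the complex and the transition state by a few kcal/mol against the separated molecules (basis-set superposition). With that second zero on the board, we go back to the numbers we have been using. Counted from the complex, we write a barrier that comes to 13.5 kcal/mol in electronic energy above the complex of the two partners at ωB97M-V/def2-TZVP//B3LYP-D3(BJ)/def2-SVP in the gas phase. Free energy on this zero gives a barrier that comes to 16.4 kcal/mol in free energy (harmonic, 1 M) above the complex of the two partners at ωB97M-V/def2-TZVP//B3LYP-D3(BJ)/def2-SVP in the gas phase.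

Where does the step lead? The path ends with a -72.9 kcal/mol reaction energy in electronic energy between the minima at the two ends of the path at ωB97M-V/def2-TZVP//B3LYP-D3(BJ)/def2-SVP in the gas phase. We also note a -64.8 kcal/mol reaction energy in electronic energy between the minima at the two ends of the path at B3LYP-D3(BJ)/def2-SVP in the gas phase. The board then carries a -77.2 kcal/mol reaction energy in electronic energy between the separate, relaxed molecules of the two sides at ωB97M-V/def2-TZVP//B3LYP-D3(BJ)/def2-SVP in the gas phase. The blind forecast of -58.0 kcal/mol for the reaction energy in electronic energy between the separate, relaxed molecules of the two sides at ωB97M-V/def2-TZVP//B3LYP-D3(BJ)/def2-SVP in the gas phase turned out 19.2 kcal/mol too high.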